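Which bonds have to be made and broken in `O=[C:9]=[CH2:4].C[C:2](F)=[C:5]=O>>C[C@@:2]1(F)[C:9](=O)[CH2:4][C:5]1=O`, and how far does the barrier of this step depend on the kind of calculation?

As drawn, from left to right, this step is a [2+2] cycloaddition of two ketenes to a cyclobutane-1,3-dione.

Two bonds form here: C4-C5 is a new bond, and C9-C2 is a new bond. Each of them joins a carbon of one molecule to a carbon of the other. C4-C9 drops to a single bond, and C2-C5 drops to a single bond. No atom leaves either molecule, and both carbon-oxygen double bonds stand as drawn on each side of the arrow.

Now the two partners. In `O=[C:9]=[CH2:4]`, which is ketene itself, C4 is a methylene end with two hydrogens. C9 is the central carbon, with a double bond to C4 and a second double bond to oxygen, and it bears no hydrogen. In `C[C:2](F)=[C:5]=O` the chain of carbon, carbon and oxygen recurs, with C5 as the central carbon that holds the oxygen. Its end carbon, C2, bears a methyl group and a fluorine atom, and these take the place that the two hydrogens have on C4.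

The pairing runs head to tail: the end carbon of each molecule joins the central carbon of the other, C4 to C5 and C2 to C9. What is new in `C[C@@:2]1(F)[C:9](=O)[CH2:4][C:5]1=O` is a four-membered ring of C2, C9, C4 and C5, in which the two carbonyl carbons, C9 and C5, are linked through the methylene carbon C4 on one side and through C2, with its methyl group and fluorine atom, on the other.

The geometries come from B3LYP-D3(BJ)/def2-SVP; the barriers, electronic energies in the gas phase, count from the separated molecules. Between B3LYP/def2-SVP and B3LYP-D3(BJ)/def2-SVP this step's barrier moves by -4.3 kcal/mol: from 8.7 kcal/mol to 4.4 kcal/mol. That move has a median of -6.1 kcal/mol in its class (99 steps computed alike) and runs from -8.0 kcal/mol to -4.8 kcal/mol in eight of ten: this step lies over the upper end of that span. For a next step of this class computed alike: add the class's median to the barrier at B3LYP/def2-SVP and allow for 1.9 kcal/mol: in eight of ten or more of these steps the sum lay that near the barrier at B3LYP-D3(BJ)/def2-SVP. For this step the sum is 2.6 kcal/mol and the barrier at B3LYP-D3(BJ)/def2-SVP 4.4 kcal/mol: 1.8 kcal/mol apart, within the allowance; the allowance is the longer of the span's two sides, so a step beyond the span's nearer end can still lie within the allowance; with nothing added the two barriers lie 4.3 kcal/mol apart; this step is itself among the 99 steps counted.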